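A: The forecaster thought at once of a formyl group walking from carbon to nitrogen. The reactant is `C[C@@H](C=O)NNN`, and the labelled reaction is `C[C@@H:7]([CH:6]=O)[NH:2][NH:4]N>>[H]/[N:2]=[CH:7]/C.N[NH:4][CH:6]=O`.

B: Read me the bonds off the drawing.

A: C7 carries a methyl group, the aldehyde carbon C6 and the nitrogen N2. N2 is bonded to N4, which carries a terminal amino group. In this step N4-C6 forms, C7-C6 breaks and N2-N4 breaks. What remains is the imine `[H]/N=C/C` and the formylated hydrazine `NNC=O`.

B: And the reacting atoms?

A: C7, C6, N4 and N2 close a ring of four atoms at the transition state. The forecaster reasoned that a four-centre shift of this kind should be costly.

B: What did it set against that cost?

A: The forecaster argued that the lone pair on N4 could reach the carbonyl carbon with little distortion. It reasoned that the carbonyl oxygen would take up electron density as N4 approaches. The nitrogen-nitrogen bond was thought to be weak, and the forecaster pictured the lone pair on N2 pushing toward the developing imine. The barrier was therefore expected to be high without being extreme.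

B: How did it place the transition state along the path?

A: The forecaster reasoned that a strong release of energy should pull the saddle point toward the reactant. It reasoned also that the four-centre geometry would demand stretching of both breaking bonds at once, and it concluded that the two pulls would leave the transition state central. The carbon-carbon bond was expected to stretch further than the nitrogen-nitrogen bond.

B: Then the geometry. Where does the carbon-carbon bond start, and where does it stand at the saddle point?

A: The optimised structures have a C7-C6 distance of 1.52 Å at the reactant end of the path and a C7-C6 distance of 1.75 Å at the transition state. For this bond, the forecast of 2.05 Å for C7-C6 came out 0.30 Å too long.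

B: The nitrogen-nitrogen bond?

A: It goes from an N2-N4 distance of 1.41 Å at the reactant end of the path to an N2-N4 distance of 1.99 Å at the transition state. The forecast of 1.80 Å for N2-N4 came out 0.19 Å too short.

B: And the new bond to nitrogen?

A: The saddle point shows an N4-C6 distance of 1.57 Å, against an N4-C6 distance of 1.36 Å at the product end of the path.

B: Lengths are one measure. How far have the bonds come in bond order?

A: A word on the measure: bond orders are Wiberg bond orders in the IAO basis and charges are IAO charges, at B3LYP-D3(BJ)/def2-SVP. By that count, N4-C6 has made 62% of its change in bond order at the transition state, C7-C6 has made 33% of its change in bond order and N2-N4 has made 53% of its change in bond order. Over all of them, the three forming and breaking bonds have made 49% of their change in bond order on average. On the position along the path, the blind forecast that the transition state would be central holds: this is a central transition state.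

B: What moves in the imaginary mode?

A: The saddle point has a single imaginary frequency of 431i cm-1. Within it, C7-C6 makes up 61% of the stretching of the three forming and breaking bonds in the imaginary mode, and N2-N4 makes up 35% of the stretching of the three forming and breaking bonds in the imaginary mode.

B: Now the energies. On what footing?

A: Here what follows is electronic energy at M06-2X/def2-TZVP on geometries from B3LYP-D3(BJ)/def2-SVP in the gas phase wherever nothing else is named, with each barrier counted from the minimum at the reactant end of the path. The two ends of the path are joined by a -24.2 kcal/mol reaction energy in electronic energy between the minima at the two ends of the path at M06-2X/def2-TZVP//B3LYP-D3(BJ)/def2-SVP in the gas phase.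

B: How high is the climb at the other levels?

A: The geometry level itself yields a barrier of 53.4 kcal/mol in electronic energy above the minimum at the reactant end of the path at B3LYP-D3(BJ)/def2-SVP in the gas phase. A second single point comes to a barrier of 61.1 kcal/mol in electronic energy above the minimum at the reactant end of the path at ωB97M-V/def2-TZVP//B3LYP-D3(BJ)/def2-SVP in the gas phase.

B: And at the level that was asked about?

A: There the calculation finds a barrier of 62.3 kcal/mol in electronic energy above the minimum at the reactant end of the path at M06-2X/def2-TZVP//B3LYP-D3(BJ)/def2-SVP in the gas phase. Against that figure, the blind forecast of 36.0 kcal/mol for the barrier in electronic energy above the minimum at the reactant end of the path at M06-2X/def2-TZVP//B3LYP-D3(BJ)/def2-SVP in the gas phase came out 26.3 kcal/mol too low.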